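`CC(=O)N(C)[C:3]1=[C:5](C)[N:2](C)[C:8](=[O:6])[C:10]1=[O:7]`

Let us put the ring on the board and read it atom by atom. It has five members: C3, C5, N2, C8 and C10. C8 carries O6, C10 carries O7, and these two carbonyl carbons are bonded to each other. N2 carries a methyl group, and C5 beside it carries another. C3 carries an amide nitrogen bearing a methyl and an acetyl group, and C3 is doubly bonded to C5.

The step we want to follow is `CC(=O)N(C)[C:3]1=[C:5](C)[N:2](C)[C:8](=[O:6])[C:10]1=[O:7]>>CC(=O)N(C)[C:3](/[C:5](C)=[N:2]/C)=[C:10]=[O:7].[C-:8]#[O+:6]`.

As drawn, from left to right, this step is a loss of carbon monoxide from a pyrrole-2,3-dione to an imidoylketene.

We can read the bookkeeping straight off the drawing. Two bonds break, N2-C8 and C8-C10, so C8 leaves with O6. C3-C5 drops to a single bond. N2-C5 rises to a double bond. C10-C3 rises to a double bond. C8-O6 rises to a triple bond.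

From these structures one would expect the two breaking bonds to differ. The forecaster reasoned that C8-C10 should be weak, since it joins two carbonyl carbons. It thought N2-C8 would resist longer as an amide bond fed by the nitrogen lone pair. The forecaster concluded that C8-C10 would stretch first and that N2-C8 would give way only then. The forecaster judged that this would make two stages under a single transition state. The forecaster pictured that transition state as central. The forecaster expected the release of carbon monoxide to ease the barrier, and it thought the lost amide conjugation would cost real energy.

Now we walk along the path. Energies are given in electronic energy at B3LYP-D3(BJ)/def2-SVP in the gas phase, unless something else is named, and a barrier is counted from the minimum at the reactant end of the path. Throughout, by bond order is meant the Wiberg bond order in the IAO basis, by charge the IAO charge.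

Our eyes go to N2 and C10, the two neighbours of C8. 25% into the stretch of the path in which the bonds change, the electronic energy at B3LYP-D3(BJ)/def2-SVP in the gas phase stands at 29.2 kcal/mol above the minimum at the reactant end of the path; N2-C8 is 1.62 Å long (bond order 0.83), C8-C10 is 1.95 Å long (0.62).

Do the two bonds change one after the other? N2-C8 reaches half of its change at 39% of the stretch of the path in which the bonds change, and C8-C10 reaches half of its change at 41% of that stretch. The blind forecast that C8-C10 would change before N2-C8 along the path stays open: the calculation does not settle it.

What shape does the path have? The forecast that the path would run in two stages does not hold: the path has a single stage.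

Where does the transition state lie? The transition state lies at 63% of the stretch of the path in which the bonds change. The blind forecast that the transition state would be central does not hold: the two breaking bonds have made 78% of their change in bond order at the transition state, on average: by that measure (under 40% early, over 60% late) it is late; where it lies on the way, in per cent of the stretch, is another measure.

How high is the climb? The calculation gives a barrier of 46.8 kcal/mol in electronic energy above the minimum at the reactant end of the path at ωB97M-V/def2-TZVP//B3LYP-D3(BJ)/def2-SVP in the gas phase, beside a barrier of 49.2 kcal/mol in electronic energy above the minimum at the reactant end of the path at B3LYP-D3(BJ)/def2-SVP in the gas phase. The blind forecast of 35.0 kcal/mol for the barrier in electronic energy above the minimum at the reactant end of the path at B3LYP-D3(BJ)/def2-SVP in the gas phase was 14.2 kcal/mol too low.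

Past the saddle point we keep our eyes on C8. 99% into the stretch of the path in which the bonds change, the electronic energy at B3LYP-D3(BJ)/def2-SVP in the gas phase stands at 46.1 kcal/mol above the minimum at the reactant end of the path; N2-C8 is 2.52 Å long (bond order 0.11), C8-C10 is 2.82 Å long (0.03).

At 99% of that stretch the path is not yet at its end: the energy there lies 4.6 kcal/mol above the minimum at the product end of the path.

For the whole step we have a reaction energy in electronic energy between the minima at the two ends of the path at B3LYP-D3(BJ)/def2-SVP in the gas phase that comes to 41.5 kcal/mol. This step's reaction energy is better taken from ωB97M-V/def2-TZVP, which on the same geometries gives +33.3 kcal/mol.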